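`Fc1ccc([C@H:7]2[CH:4]=[CH:9][S:1]2)cc1>>Fc1ccc(/[CH:7]=[CH:4]/[CH:9]=[S:1])cc1`

`CC(C)O[C@H:7]1[CH:4]=[CH:9][S:1]1>>CC(C)O/[CH:7]=[CH:4]/[CH:9]=[S:1]`

The two reactions shown share their class: either one, taken from left to right as drawn, is a four-electron ring opening of a 2H-thiete.

The 4-fluorophenyl member and the isopropoxy member share one skeleton and one set of bond changes, and they differ in a single group. On the left-hand side of each stands a four-membered ring of S1, C7, C4 and C9, with a double bond between C4 and C9, and with S1 joined to both C9 and C7. C7 carries one hydrogen and the group that varies. On the right-hand side of each stands an open chain that runs C7, C4, C9, S1 and ends in a carbon-sulfur double bond. S1-C7 breaks, and the ring is gone. S1-C9 rises to a double bond, C4-C7 rises to a double bond, and C9-C4 drops to a single bond. The changed group is a 4-fluorophenyl ring, joined through a ring carbon, in the 4-fluorophenyl member, and an isopropoxy group, joined through its oxygen, in the isopropoxy member. On the left-hand side this group sits directly on C7, a ring atom whose bonds change. On the right-hand side it sits on that same atom, now the far end of the chain from S1.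

Lower means further towards the negative; at 1.0 kcal/mol or less apart, two reaction energies are too close to call; structures are not part of the comparison: reactants and products are those optimised at B3LYP-D3(BJ)/def2-SVP for both levels; only the level changes; the reaction energies stay electronic and in the gas phase; either member's reaction energy is a difference between the reactant and the product, each at its lowest located minimum: right-hand side less left-hand side.

At B3LYP/def2-SVP the 4-fluorophenyl member shows a reaction energy of -16.5 kcal/mol, the isopropoxy member one of -18.5 kcal/mol: the isopropoxy member is lower in reaction energy by 2.0 kcal/mol.

At B3LYP-D3(BJ)/def2-SVP the reaction energy of the 4-fluorophenyl member is -14.7 kcal/mol and that of the isopropoxy member -17.6 kcal/mol; the difference comes to 2.9 kcal/mol, and the lower value belongs to the isopropoxy member.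

The isopropoxy member's reaction energy less the 4-fluorophenyl member's equals the energy of an exchange on paper, in which the isopropoxy member's reaction runs forwards and the 4-fluorophenyl member's backwards.

On going from B3LYP/def2-SVP to B3LYP-D3(BJ)/def2-SVP the reaction energy of the 4-fluorophenyl member shifts by +1.8 kcal/mol, the one of the isopropoxy member by +0.9 kcal/mol: the difference goes from -2.0 kcal/mol to -2.9 kcal/mol, a change of 0.9 kcal/mol.

For this class the count runs over 54 pairs, which draw on 45 reactions: 0.5 kcal/mol is the median size of a difference's change, 1.0 kcal/mol that of a reaction energy's shift; in eight pairs out of ten the change is 0.7 kcal/mol or less; for the 37 pairs that can be ranked at B3LYP/def2-SVP, the ranking at B3LYP-D3(BJ)/def2-SVP is the same in 36, reversed in none and too close to call in 1; this pair was itself counted.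

Looking ahead to the next pair of this class, take the difference at B3LYP-D3(BJ)/def2-SVP to be its value at B3LYP/def2-SVP: within 0.7 kcal/mol of that value eight times out of ten; of the 37 ranked pairs the ranking survives in 36; the 0.5 kcal/mol of a difference compares with 1.0 kcal/mol for a reaction energy on its own: at least double; whether either level is right in itself, these counts do not say.

Carried over unchanged, this pair's difference would be off by 0.9 kcal/mol, outside the 0.7 kcal/mol allowed; at B3LYP/def2-SVP as at B3LYP-D3(BJ)/def2-SVP, the lower reaction energy belongs to the isopropoxy member.

How often such an estimate holds was counted on some computed cases of the class; for further cases it may hold less often.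

The reaction energies are better taken from ωB97M-V/def2-TZVP, which on the same geometries gives -7.1 kcal/mol for the 4-fluorophenyl member and -11.2 kcal/mol for the isopropoxy member.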